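`Fc1ccc([C@H:7]2[CH:2]=[CH:9][S:4]2)cc1>>Fc1ccc(/[CH:7]=[CH:2]/[CH:9]=[S:4])cc1`

`FC(F)(F)O[C@H:7]1[CH:2]=[CH:9][S:4]1>>FC(F)(F)O/[CH:7]=[CH:2]/[CH:9]=[S:4]`

Read from left to right, both reactions drawn here are of one class: each is a four-electron ring opening of a 2H-thiete.

The ring is the same in the 4-fluorophenyl member and the trifluoromethoxy member: a four-membered ring of S4, C7, C2 and C9, with a double bond between C2 and C9 and single bonds from S4 to C7 and to C9. C7 is the one saturated ring carbon; it carries a hydrogen and the group that varies, and it is a stereocentre. C2 and C9 each carry a hydrogen. In both reactions S4-C7 breaks, and no bond forms between atoms that were apart. Within the chain that remains, C2-C7 rises to a double bond, C9-C2 drops to a single bond and S4-C9 rises to a double bond. The one change between the reactions is the group on C7, an atom of the breaking bond. In the 4-fluorophenyl member this group is a benzene ring joined to C7 through a ring carbon, with fluorine opposite that carbon. In the trifluoromethoxy member it is an oxygen joined to C7 and bearing a trifluoromethyl group. Each product is an open-chain thioaldehyde, with S4 doubly bound to the terminal carbon C9 and the group on the alkene carbon C7, drawn trans to C9 across C2-C7.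

Each structure is the one optimised at B3LYP-D3(BJ)/def2-SVP, whatever the level of its energy; the kind of energy and the medium stay the same throughout: electronic energy, in the gas phase; gaps of 1.0 kcal/mol or less are left uncalled; a barrier means, for both members, the height above the reactant at its lowest located minimum. The 4-fluorophenyl member comes to a barrier of 14.0 kcal/mol at B3LYP-D3(BJ)/def2-SVP, the trifluoromethoxy member to one of 13.9 kcal/mol; with 0.1 kcal/mol between the two, the barriers are too close to call. At B3LYP-D3(BJ)/def2-TZVP one finds a barrier of 13.7 kcal/mol for the 4-fluorophenyl member and of 15.1 kcal/mol for the trifluoromethoxy member; the 4-fluorophenyl member's is the lower by 1.4 kcal/mol. The 4-fluorophenyl member's barrier moves by -0.3 kcal/mol from B3LYP-D3(BJ)/def2-SVP to B3LYP-D3(BJ)/def2-TZVP, the trifluoromethoxy member's by +1.2 kcal/mol; the gap, the trifluoromethoxy member's barrier less the 4-fluorophenyl member's, goes from -0.1 kcal/mol to +1.4 kcal/mol: a move of 1.5 kcal/mol. Over 114 counted pairs, made of 91 reactions of this class, a gap moves by 0.3 kcal/mol in the median where a barrier moves by 0.2 kcal/mol (sizes alone), and by 0.6 kcal/mol or less in eight pairs of ten; of the 72 pairs whose gap is called at B3LYP-D3(BJ)/def2-SVP, the order at B3LYP-D3(BJ)/def2-TZVP is the same in 66, the reverse in none and too close to call in 6; this pair is among those counted. Where a further pair of the class comes in, the gap at B3LYP-D3(BJ)/def2-TZVP is estimated as the gap at B3LYP-D3(BJ)/def2-SVP, plus or minus 0.6 kcal/mol in eight cases of ten; the barriers themselves move no further in this class: 0.2 kcal/mol in the median against 0.3 kcal/mol; how true either level is lies outside these numbers. With 1.5 kcal/mol, the move of this pair's gap lies beyond the allowance of 0.6 kcal/mol; at B3LYP-D3(BJ)/def2-SVP the two are too close to call; at B3LYP-D3(BJ)/def2-TZVP the 4-fluorophenyl member has the lower barrier.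

How often such an estimate holds was counted on some computed cases of the class; for further cases it may hold less often.

On the same geometries the more reliable ωB97M-V/def2-TZVP gives barriers of 21.6 kcal/mol for the 4-fluorophenyl member and 20.6 kcal/mol for the trifluoromethoxy member. By those values the two barriers are too close to rank.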